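Take the step as drawn, `C[C@:3]1(c2ccccc2)[CH:9]=[CH:7][CH2:8][S:1]1(=O)=O>>C/[C:3](c1ccccc1)=[CH:9]\[CH:7]=[CH2:8].O=[S:1]=O`. Two bonds have to break, C3-S1 and C8-S1. Sulfur leaves with both its oxygens. C3-C9 rises to a double bond, C7-C8 rises to a double bond, and C9-C7 drops to a single bond. The five-membered ring of the reactant is gone on the right of the arrow.

The step drawn here, read from left to right, is a cheletropic loss of sulfur dioxide from a 3-sulfolene to a diene.

What has to be known before anyone quotes a height for this step? Which kind of energy is meant? From which point is the count taken? Does the figure move when the kind of energy changes, and by how much?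

A figure needs a convention first: unless something else is named, an energy here is an electronic energy at ωB97M-V/def2-TZVP on geometries from B3LYP-D3(BJ)/def2-SVP in the gas phase, and a barrier is counted from the reactant at its lowest located minimum. The climb to the saddle point comes out as a barrier of 32.1 kcal/mol in electronic energy above the reactant at its lowest located minimum at ωB97M-V/def2-TZVP//B3LYP-D3(BJ)/def2-SVP in the gas phase.

That figure is bare electronic energy, and a sceptic asks next what the vibrations do to it. With the zero-point term included, the calculation arrives at a barrier of 30.2 kcal/mol in electronic energy with zero-point energy above the reactant at its lowest located minimum at ωB97M-V/def2-TZVP//B3LYP-D3(BJ)/def2-SVP in the gas phase. Going from electronic energy to electronic energy with zero-point energy at B3LYP-D3(BJ)/def2-SVP in the gas phase lowers the barrier, counted from the reactant at its lowest located minimum, by 1.9 kcal/mol.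

Enthalpy is the next kind to examine. The enthalpy of activation is the enthalpy of the saddle point minus that of the reactant, with thermal motion and pressure-volume work counted in. For this step the climb is a barrier of 30.6 kcal/mol in enthalpy above the reactant at its lowest located minimum at ωB97M-V/def2-TZVP//B3LYP-D3(BJ)/def2-SVP in the gas phase. Going from electronic energy to enthalpy at B3LYP-D3(BJ)/def2-SVP in the gas phase lowers the barrier, counted from the reactant at its lowest located minimum, by 1.4 kcal/mol.

Taking every mode as harmonic, the step has a barrier of 29.4 kcal/mol in free energy (harmonic, 1 atm) above the reactant at its lowest located minimum at ωB97M-V/def2-TZVP//B3LYP-D3(BJ)/def2-SVP in the gas phase. Going from electronic energy to free energy (harmonic, 1 atm) at B3LYP-D3(BJ)/def2-SVP in the gas phase lowers the barrier, counted from the reactant at its lowest located minimum, by 2.7 kcal/mol.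

Does the treatment of the low modes move this? The other treatment brings a barrier of 29.4 kcal/mol in free energy (low modes after Grimme, 1 atm) above the reactant at its lowest located minimum at ωB97M-V/def2-TZVP//B3LYP-D3(BJ)/def2-SVP in the gas phase. Going from electronic energy to free energy (low modes after Grimme, 1 atm) at B3LYP-D3(BJ)/def2-SVP in the gas phase lowers the barrier, counted from the reactant at its lowest located minimum, by 2.6 kcal/mol.

And the standard state? Harmonic modes on the other standard state bring a barrier of 29.4 kcal/mol in free energy (harmonic, 1 M) above the reactant at its lowest located minimum at ωB97M-V/def2-TZVP//B3LYP-D3(BJ)/def2-SVP in the gas phase. The low-mode treatment on that same state brings a barrier of 29.4 kcal/mol in free energy (low modes after Grimme, 1 M) above the reactant at its lowest located minimum at ωB97M-V/def2-TZVP//B3LYP-D3(BJ)/def2-SVP in the gas phase.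

From where else can the count begin? Only one molecule stands left of the arrow, so the count begins on that one molecule. The minimum at the reactant end of the path offers a starting point of its own, and from it the calculation gives a barrier of 32.1 kcal/mol in electronic energy above the minimum at the reactant end of the path at ωB97M-V/def2-TZVP//B3LYP-D3(BJ)/def2-SVP in the gas phase.

Where does the step lead? The calculation finds an 11.3 kcal/mol reaction energy in electronic energy between the minima at the two ends of the path at ωB97M-V/def2-TZVP//B3LYP-D3(BJ)/def2-SVP in the gas phase. The step also has a -1.5 kcal/mol reaction energy in electronic energy between the minima at the two ends of the path at B3LYP-D3(BJ)/def2-SVP in the gas phase.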